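On seeing `N[C:6](=O)[N:8](O)N[CH:1]=[O:7]` set beside `N[C:6](=O)[O:7][C@@H:1]1N[N:8]1O`, the forecaster thought of an acyl shift: the carbamoyl carbon C6 would leave the hydroxylated nitrogen N8 and settle on the formyl oxygen O7. As drawn, N8-C6 breaks, C6-O7 forms, and N8-C1 forms, so that N8, C1 and the neighbouring nitrogen make a three-membered ring in the product. The reacting atoms C1, O7, C6 and N8 form a ring of four atoms at the transition state.

The forecaster reasoned that a migration over so small a frame would be geometrically awkward. It reasoned that C6 would have to pass through an arrangement partly bound to N8 and to O7 alike, and that the stabilisation of the amide unit would have to be given up on the way. The barrier was therefore expected to be high. The forecaster also judged that a step which builds a small ring with two nitrogens would cost energy overall, and that the saddle point should for that reason lie toward the product side. In the forecaster's view the ring bond would be largely made there, and C6 was expected to stand closer to O7 than to N8. The departing bond was accordingly guessed to be stretched further than the arriving one remained open.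

The geometry of the saddle point is the natural place to begin. For the arriving bond of the migrating carbon, the optimised structure has a C6-O7 distance of 1.83 Å at the transition state, against a C6-O7 distance of 1.38 Å at the product end of the path. The blind forecast of 1.85 Å for C6-O7 at the transition state came out 0.02 Å too long, which counts as a hit. The departing bond starts from an N8-C6 distance of 1.41 Å at the reactant end of the path, and the saddle point shows an N8-C6 distance of 1.71 Å at the transition state. On this second distance, the forecast of 2.00 Å for N8-C6 came out 0.29 Å too long. The ring-closing contact has an N8-C1 distance of 1.45 Å, to be read beside an N8-C1 distance of 1.43 Å at the product end of the path.

How far each bond has come can be put in terms of bond order; by bond order is meant the Wiberg bond order in the IAO basis, by charge the IAO charge, at B3LYP-D3(BJ)/def2-SVP. In the calculation, N8-C1 has covered 88% of the way to its product bond order at the transition state. For the two bonds at the migrating carbon, C6-O7 has covered 43% of the way to its product bond order, and N8-C6 has covered 47% of the way to its product bond order. N8-C6 and C6-O7 are about equally far along at the transition state. The formyl carbon-oxygen bond, drawn double in the reactant and single in the product, shows a bond order of 1.17 for C1-O7 at the transition state. Over the whole set, the three forming and breaking bonds have made 59% of their change in bond order on average. The path has a single stage. As to where the saddle point lies between the two minima, the blind forecast that the transition state would be late does not hold: the saddle point is central.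

The charges give a further view of the four reacting atoms. On the oxygen that receives the carbamoyl group the calculation finds -0.42 e on O7 at the reactant end of the path and -0.54 e on O7 at the transition state. The nitrogen that gives it up carries 0.02 e on N8 at the reactant end of the path and 0.14 e on N8 at the transition state.

What remains is the energy, and a convention is needed for it: unless something else is named, an energy here is an electronic energy at M06-2X/def2-TZVP on geometries from B3LYP-D3(BJ)/def2-SVP in the gas phase, and a barrier is counted from the minimum at the reactant end of the path. The two minima are separated by a reaction energy in electronic energy between the minima at the two ends of the path at M06-2X/def2-TZVP//B3LYP-D3(BJ)/def2-SVP in the gas phase that comes to 21.8 kcal/mol. The climb to the four-membered saddle point comes out as a 70.0 kcal/mol barrier in electronic energy above the minimum at the reactant end of the path at M06-2X/def2-TZVP//B3LYP-D3(BJ)/def2-SVP in the gas phase. The blind forecast of 45.0 kcal/mol for the barrier in electronic energy above the minimum at the reactant end of the path at M06-2X/def2-TZVP//B3LYP-D3(BJ)/def2-SVP in the gas phase came out 25.0 kcal/mol too low.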